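First sight of the structures: `[H]/N=[CH:7]/[NH:8]/[CH:3]=[N:5]/O>>[H]/N=[CH:7]/[N:5](O)/[CH:3]=[N:8]/[H]`. The forecaster thought of a carbon walking from one nitrogen to the other within the same chain.

Read the drawing from left to right. An imine nitrogen bearing hydrogen is double-bonded to C7, C7 is joined to N8, N8 to C3, and C3 carries a double bond to N5, which holds the hydroxyl group. On the product side C7 sits on N5, the hydroxyl group is still on N5, and N8 keeps its hydrogen. Across the step C7-N5 forms, N8-C7 breaks, N8-C3 rises to a double bond and C3-N5 drops to a single bond. No atom joins or leaves the molecule, so the two sides are isomers.

The forecaster pictured a ring of four atoms with C7 sitting between the two nitrogens. The attack should come from the lone pair on N5, with the old bond to N8 stretching as the new contact builds. The forecaster reasoned that moving a carbon through so narrow a ring should be costly. It reasoned that a carbon with its own imine nitrogen should manage this better than a saturated one. The forecaster expected a barrier below the cost of breaking the bond outright. The forecaster thought the hydroxyl group would pull density away from N5. It reasoned that the two nitrogens would otherwise be electronically alike, so the transition state should be close to symmetric. The forecaster expected C7-N5 and N8-C7 to have almost equal lengths, with both stretched near the upper limit for a partial carbon-nitrogen bond. The forecaster concluded that the position would be central.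

Now to what the calculation holds. It locates a saddle point with a single imaginary frequency of 320i cm-1, and the path has a single stage.

What a chemist wants next is the price of getting over that point. For that price, unless something else is named, an energy here is an electronic energy at ωB97M-V/def2-TZVP on geometries from B3LYP-D3(BJ)/def2-SVP in the gas phase, and a barrier is counted from the minimum at the reactant end of the path. The step asks for a barrier in electronic energy above the minimum at the reactant end of the path at ωB97M-V/def2-TZVP//B3LYP-D3(BJ)/def2-SVP in the gas phase that comes to 55.6 kcal/mol. The blind forecast of 37.0 kcal/mol for the barrier in electronic energy above the minimum at the reactant end of the path at ωB97M-V/def2-TZVP//B3LYP-D3(BJ)/def2-SVP in the gas phase was 18.6 kcal/mol too low.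

Next comes the bond that has to go. The moving carbon sits on N8 with an N8-C7 distance of 1.38 Å at the reactant end of the path, and the optimised saddle point has an N8-C7 distance of 1.54 Å at the transition state. The forecast of 1.93 Å for N8-C7 was 0.39 Å too long.

Then the new bond. The same structure shows a C7-N5 distance of 1.79 Å. The forecast of 1.92 Å for C7-N5 was 0.13 Å too long, which counts as a hit. In the finished product the pair stands at a C7-N5 distance of 1.37 Å at the product end of the path.

Lengths are one yardstick, and the bonds themselves are another. For that second yardstick, the charges are IAO charges and the bond orders are of Wiberg's kind, in the IAO basis, at B3LYP-D3(BJ)/def2-SVP. The saddle point has C7-N5 with a bond order of 0.51 at the transition state and N8-C7 with a bond order of 0.82. The other two links of the ring carry N8-C3 with a bond order of 1.44 and C3-N5 with a bond order of 1.45.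

The moving carbon carries C7 with a charge of 0.12 e at the reactant end of the path and C7 with a charge of 0.16 e at the transition state. The nitrogen it is leaving carries N8 with a charge of -0.29 e at the reactant end of the path and N8 with a charge of -0.28 e at the transition state.

How far has the exchange moved by the top of the climb? C7-N5 stands at 44% of its change in bond order, and N8-C7 stands at 28% of its change in bond order. On average the two forming and breaking bonds stand at 36% of their change in bond order, with a synchronicity of 0.78 at the transition state. At the transition state, C7-N5 is further along than N8-C7. The motion over the top can be split up as well: C7-N5 makes up 86% of the stretching of the two forming and breaking bonds in the imaginary mode, and N8-C7 makes up 14% of the stretching of the two forming and breaking bonds in the imaginary mode.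

The blind forecast that the transition state would be central does not hold: the saddle point is early.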